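The forecaster pictured an electrophile on seeing the carbon with two chlorine atoms.

The step as drawn is `[Cl:3][C:5][Cl:1].CC(C)(C)OC[C:6]#[CH:4]>>CC(C)(C)OC[C:6]1=[CH:4][C@:5]1([Cl:3])[Cl:1]`.

As drawn, from left to right, this step is an addition of a singlet carbene to an alkyne (a cyclopropene forms).

Partner A is `[Cl:3][C:5][Cl:1]`, which bears Cl1, Cl3 and C5, and partner B is `[CH:4]#[C:6]COC(C)(C)C`, which bears C4 and C6. In the drawing, C5 is bonded to Cl1 and Cl3. C6 carries the tert-butoxymethyl group, and C4 is the terminal carbon with its hydrogen. The bonds C5-C4 and C5-C6 form, and C4-C6 drops to a double bond. The drawn product holds a three-membered ring.

How high should the barrier be? The forecaster reasoned that the chlorine atoms would give lone-pair density to the empty p orbital of C5. It concluded that this would temper the carbene and leave a real barrier to the addition. The forecaster judged that an alkyne would be somewhat less nucleophilic than an alkene. It also thought that the tert-butoxymethyl group would neither strongly speed nor strongly slow the addition, since that group should stay out of conjugation with the triple bond.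

Where should C5 stand relative to the two alkyne carbons? The forecaster expected partial positive charge to build on C6, the substituted carbon. It reasoned that the approaching carbene would therefore sit closer to C4. C5-C4 was thus expected to be the shorter forming bond, and C5-C6 was expected to be the longer one.

What should the transition state look like? The forecaster expected a strongly exothermic step. It concluded that the transition state should resemble the separated molecules, with an alkyne close to linear and long forming bonds.

How high is the climb in the calculation? Unless something else is named, an energy here is an enthalpy at ωB97M-V/def2-TZVP on geometries from B3LYP-D3(BJ)/def2-SVP in the gas phase, and a barrier is counted from the separated molecules. One computed value is a barrier in enthalpy above the separated molecules at M06-2X/def2-TZVP//B3LYP-D3(BJ)/def2-SVP in the gas phase that comes to 2.0 kcal/mol. Beside it stands a barrier in enthalpy above the separated molecules at ωB97M-V/def2-TZVP//B3LYP-D3(BJ)/def2-SVP in the gas phase that comes to 2.9 kcal/mol. The blind forecast of 7.0 kcal/mol for the barrier in enthalpy above the separated molecules at ωB97M-V/def2-TZVP//B3LYP-D3(BJ)/def2-SVP in the gas phase lies 4.1 kcal/mol over the calculated value.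

Does a surrounding continuum move this height? Going from the gas phase to a conductor-like polarizable continuum model of acetonitrile at B3LYP-D3(BJ)/def2-SVP, in electronic energy, raises the barrier, counted from the separated molecules, by 1.7 kcal/mol. Next, going from the gas phase to the SMD (solvation model based on density) continuum model of acetonitrile at B3LYP-D3(BJ)/def2-SVP, in electronic energy, moves the barrier, counted from the separated molecules, by 0.1 kcal/mol, which counts as about the same. For the other solvent, going from the gas phase to a conductor-like polarizable continuum model of toluene at B3LYP-D3(BJ)/def2-SVP, in electronic energy, moves the barrier, counted from the separated molecules, by 1.0 kcal/mol, which counts as about the same. With its second model, going from the gas phase to the SMD (solvation model based on density) continuum model of toluene at B3LYP-D3(BJ)/def2-SVP, in electronic energy, moves the barrier, counted from the separated molecules, by 0.5 kcal/mol, which counts as about the same.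

What does the whole step release? The calculation assigns the step a -65.6 kcal/mol reaction energy in enthalpy between the separate, relaxed molecules of the two sides at ωB97M-V/def2-TZVP//B3LYP-D3(BJ)/def2-SVP in the gas phase.

How do the frontier orbitals of the two partners line up? On the carbene side, the calculation places the HOMO of partner A at -7.1 eV at B3LYP-D3(BJ)/def2-SVP and the LUMO of partner A at -3.4 eV at B3LYP-D3(BJ)/def2-SVP. On the alkyne side, it places the HOMO of partner B at -7.2 eV at B3LYP-D3(BJ)/def2-SVP and the LUMO of partner B at 0.7 eV at B3LYP-D3(BJ)/def2-SVP. The gap from the HOMO of partner B to the LUMO of partner A at B3LYP-D3(BJ)/def2-SVP, 3.8 eV, is smaller than the gap from the HOMO of partner A to the LUMO of partner B at B3LYP-D3(BJ)/def2-SVP, 7.7 eV.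

Where does C5 stand at the saddle point? The optimised structure has C5-C4 at 2.64 Å at the transition state. The forecast of 2.25 Å for C5-C4 is 0.39 Å shorter than the calculated value. The second forming bond enters with C5-C6 at 2.14 Å. The forecast of 2.55 Å for C5-C6 is 0.41 Å longer than the calculated value. The path goes on to C5-C4 at 1.45 Å at the product end of the path and C5-C6 at 1.46 Å.

How far have the bonds come at the saddle point, and how much charge has moved? Bond orders are Wiberg bond orders in the IAO basis and charges are IAO charges, at B3LYP-D3(BJ)/def2-SVP. The bond order of C5-C4 at the transition state, 0.26, and that of C5-C6, 0.29, are about the same. The alkyne link shows a C4-C6 bond order of 2.58 at the transition state. The two links to chlorine show a Cl3-C5 bond order of 1.20 and a C5-Cl1 bond order of 1.19. In terms of progress, C5-C4 stands at 23% of its change in bond order, and C5-C6 stands at 27% of its change in bond order. The two forming bonds have made 25% of their change in bond order on average. Between the partners, partner B has given up 0.15 e of charge at the transition state, and partner A has taken up 0.15 e of charge at the transition state. The path has a single stage.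

On the character of this saddle point, the blind forecast that the transition state would be early holds: this is an early transition state.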